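Start with the groups that sit on the reacting atoms, as drawn in this step: `[H]/[N:2]=[C:7](/[C:4](N)=[C:9](C)C)[NH:8]C>>C[C:9](C)([C:4](N)=[C:7]=[NH:2])[NH:8]C`. A class means here the same pattern of bonds that form, break or change their order, between the same elements; its members are steps of two public data sets, computed anew.

The reactant `[H]/[N:2]=[C:7](\[NH:8]C)[C:4](N)=[C:9](C)C` has no ring. Its central carbon is C7, which has three neighbours: N2, N8 and C4. C7 is joined to N2 by a double bond and to N8 by a single bond, which makes this end of the molecule an amidine. N2 bears one hydrogen and nothing else. N8 bears one hydrogen and a methyl group. Next to C7 stands C4, which carries an amino group and is joined to C9 by a double bond. C9 bears two methyl groups and no hydrogen.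

In this step N8, with its methyl group and its hydrogen, leaves C7 and arrives at C9. The N8-C7 bond breaks and the N8-C9 bond forms. The C4-C9 bond drops to a single bond, and the C7-C4 bond rises to a double bond. The bond between C7 and N2 is drawn double on both sides of the arrow. N2 and N8 each keep their hydrogen, and C4 keeps its amino group. At the saddle point the four atoms N8, C7, C4 and C9 form a ring, and the C7-N2 bond lies outside that ring.

What is new in the product `C[NH:8][C:9](C)(C)[C:4](N)=[C:7]=[NH:2]` is a ketenimine unit: C7 now bears just C4 and N2, with a double bond to each. C9 now bears N8, C4 and its two methyl groups, and it has no double bond.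

Barriers from the minimum at the reactant end of the path, in electronic energy, in the gas phase, on geometries optimised at B3LYP-D3(BJ)/def2-SVP. 67.6 kcal/mol at B3LYP/def2-SVP, 66.7 kcal/mol at B3LYP-D3(BJ)/def2-SVP: this step's barrier moves by -0.9 kcal/mol between the two. Of its class 181 steps are computed alike: for them that move has a median of -0.4 kcal/mol, and eight of ten lie between -1.1 kcal/mol and +0.1 kcal/mol: this step lies inside that span. The class's median move, -0.4 kcal/mol, is small: what counts on a next step of this class computed alike is the allowance: the barrier at B3LYP/def2-SVP with the median added came within 0.7 kcal/mol of the barrier at B3LYP-D3(BJ)/def2-SVP in eight of ten or more of these steps. For this step too the sum came within the allowance: 67.2 kcal/mol, 0.5 kcal/mol from its barrier at B3LYP-D3(BJ)/def2-SVP; without the median added the miss is 0.9 kcal/mol; this step is one of the 181 steps counted.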